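Which bonds have to be made and broken in `CC[C:2]#[N+:4][N-:8]C.C1[CH:5]=[CH:1]1>>CC[C:2]1=[N:4][N:8](C)[C@H:1]2C[C@@H:5]12`?

As drawn, from left to right, this step is a 1,3-dipolar cycloaddition of a nitrile imine to an alkene.

Two bonds form: C2-C5 and N8-C1. No bond breaks outright. C2-N4 is a triple bond on the left of the arrow and a double bond on the right. C5-C1 drops to a single bond. N4-N8 is a single line in both drawings.

Which atoms does each molecule bring? The nitrile imine `CC[C:2]#[N+:4][N-:8]C` brings the open chain of C2, N4 and N8. An ethyl group sits on C2, which bears no hydrogen, and a methyl group sits on N8. N4 carries the formal positive charge and has no substituent, while N8 carries the formal negative charge. The alkene `[CH:1]1=[CH:5]C1` is cyclopropene: a three-membered ring of C1, C5 and one methylene carbon, with the double bond between C1 and C5. Each of these two alkene carbons bears one hydrogen and is bonded to the methylene carbon.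

Which end meets which? C2 is the carbon end of the chain and bonds to C5. N8 is the nitrogen end and bonds to C1. As drawn, the two ends of the alkene carry the same groups.

What is new in the product? `CC[C:2]1=[N:4][N:8](C)[C@H:1]2C[C@@H:5]12` holds a new five-membered ring of C2, N4, N8, C1 and C5. This ring shares the edge between C1 and C5 with the three-membered ring of the alkene. The formal charges are gone. N8 now bears three single bonds, to N4, to C1 and to its methyl group, and C2 bears the ethyl group, a double bond to N4 and a single bond to C5.

The geometries come from B3LYP-D3(BJ)/def2-SVP; the barriers, electronic energies in the gas phase, count from the complex of the two partners. At B3LYP-D3(BJ)/def2-SVP the saddle point lies 1.8 kcal/mol below the separated molecules and above the complex to which they first bind, 4.7 kcal/mol below them: the barriers here count from that complex. One caution: in a basis of this size each partner borrows the other's basis functions once the two are close, which lowers the complex and the transition state by a few kcal/mol against the separated molecules (basis-set superposition).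

2.9 kcal/mol at B3LYP-D3(BJ)/def2-SVP, 4.5 kcal/mol at ωB97M-V/def2-TZVP: this step's barrier moves by +1.6 kcal/mol between the two. For that change the class's median is +1.8 kcal/mol over 285 steps computed alike; eight of ten lie between +0.5 kcal/mol and +3.1 kcal/mol; this step lies inside that span. For a next step of this class computed alike: add the class's median to the barrier at B3LYP-D3(BJ)/def2-SVP and allow for 1.3 kcal/mol: in eight of ten or more of these steps the sum lay that near the barrier at ωB97M-V/def2-TZVP. For this step too the sum came within the allowance: 4.7 kcal/mol, 0.2 kcal/mol from its barrier at ωB97M-V/def2-TZVP; with nothing added the two barriers lie 1.6 kcal/mol apart; this step is itself among the 285 steps counted.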